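`c1coc(-[c:1]2[n:9][n:6][cH:4][n:11][n:8]2)c1.C[C:10]#[CH:5]`

Which bonds have to be made here, and which broken, among C1, C4, C5 and C10? Look at the step as drawn: `c1coc(-[c:1]2[n:9][n:6][cH:4][n:11][n:8]2)c1.C[C:10]#[CH:5]>>C[C:10]1=[CH:5][C@H:4]2[N:6]=[N:9][C@:1]1(c1ccco1)[N:8]=[N:11]2`. As drawn, from left to right, this step is a Diels-Alder reaction of an azine with an alkyne. On the left you have two molecules. One is a tetrazine, a six-membered ring of four nitrogens and two carbons, running round as C1, N9, N6, C4, N11, N8. The other is propyne, with C10 and C5 joined by the triple bond. What sits at the reacting atoms? C1 carries a furan ring, attached through the furan carbon next to its oxygen, and C4 carries a hydrogen. C10 carries the methyl group, and C5 a hydrogen. Now read the right side. You make two new bonds: C1-C10 forms and C4-C5 forms. And what is broken? Every link between atoms on the left is still there on the right, so no bond breaks outright. C10-C5 drops to a double bond. C1-N8, C1-N9, N11-C4 and N6-C4 each drop to a single bond, while N8-N11 and N9-N6 each rise to a double bond. The product is one bicyclic molecule with C1 and C4 as its bridgeheads, linked by three bridges: C10 and C5, N9 and N6, N8 and N11. The geometries come from B3LYP-D3(BJ)/def2-SVP and stay the same at both levels; all energies are electronic energies in the gas phase; each reaction energy is taken between the separate, relaxed molecules of the two sides. This step's reaction energy reads -33.5 kcal/mol at M06-2X/def2-TZVP and -37.1 kcal/mol at ωB97M-V/def2-TZVP; that is a shift of -3.6 kcal/mol. For this class (182 counted steps), the same change of level shifts the reaction energy by -3.1 kcal/mol in the median, by -4.0 kcal/mol to -2.2 kcal/mol in eight of ten; this step, one of those counted, lies inside that span. For a further step of this class, the reaction energy at ωB97M-V/def2-TZVP is estimated as the one at M06-2X/def2-TZVP less 3.1 kcal/mol, give or take 0.9 kcal/mol, that span's farthest reach from its median; what the margin covers is the shift's spread among the counted steps, not the error of either level. For this step the rule yields -33.5 kcal/mol less 3.1 kcal/mol, that is -36.6 kcal/mol, where ωB97M-V/def2-TZVP gives -37.1 kcal/mol; the two values lie 0.5 kcal/mol apart, inside the margin; the rule aside, 3.6 kcal/mol separates the value at M06-2X/def2-TZVP from the value at ωB97M-V/def2-TZVP.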